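`O=c1o[cH:6][c:8](-c2ccccc2)[cH:1][cH:4]1.FC(F)[C:3]#[CH:5]>>O=C1O[C@@H:6]2[C:8](c3ccccc3)=[CH:1][C@H:4]1[C:3](C(F)F)=[CH:5]2`

`O=c1o[cH:6][c:8](-c2ccccc2)[cH:1][cH:4]1.[CH:3]#[CH:5]>>O=C1O[C@H:6]2[C:8](c3ccccc3)=[CH:1][C@@H:4]1[CH:3]=[CH:5]2`

As drawn, from left to right, either reaction is a Diels-Alder reaction of a 2-pyrone with an alkyne.

One thing differs between the two drawings: C3 of the alkyne carries a difluoromethyl group in the difluoromethyl member and a hydrogen atom in the hydrogen member. C5, the other alkyne carbon, carries a hydrogen atom in both. The pyrone is the same molecule in each reaction, with a phenyl group on C8. Going round its ring from the ring oxygen, the atoms are C6, C8, C1, C4 and the carbonyl carbon. C6, C8, C1 and C4 make up the diene, and C6 and C4 are its ends.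

Two bonds form in both reactions: C4-C3 and C6-C5. No bond is drawn as breaking. C3-C5 is a triple bond in the alkyne and a double bond in the product. C1-C8 rises to a double bond, and C4-C1 and C8-C6 each drop to a single bond.

The changed group sits directly on C3, an atom that gains a bond. C3 joins C4, the diene end next to the carbonyl carbon, and C5 joins C6, the diene end next to the ring oxygen.

Each product is a bridged bicyclic lactone with C4 and C6 as bridgeheads. Three two-atom bridges link them: the carbonyl carbon and ring oxygen, C1 and C8, and C3 and C5. In the difluoromethyl member's product the difluoromethyl group stands on the alkene carbon C3, and in the hydrogen member's product a hydrogen atom stands there.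

Every barrier below is an electronic energy in the gas phase; the two barriers have one kind of zero: the separated molecules; one set of geometries, from B3LYP-D3(BJ)/def2-SVP, serves both levels; gaps of 1.0 kcal/mol or less are left uncalled.

The difluoromethyl member comes to a barrier of 14.0 kcal/mol at B3LYP-D3(BJ)/def2-SVP, the hydrogen member to one of 17.6 kcal/mol: the difluoromethyl member has the lower one, by 3.6 kcal/mol.

At ωB97M-V/def2-TZVP the calculation gives 18.2 kcal/mol for the difluoromethyl member and 21.4 kcal/mol for the hydrogen member: the two lie 3.2 kcal/mol apart, and the difluoromethyl member has the lower barrier.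

With the change of level the difluoromethyl member's barrier moves by +4.2 kcal/mol and the hydrogen member's by +3.8 kcal/mol; the gap, the hydrogen member's barrier less the difluoromethyl member's, goes from +3.6 kcal/mol to +3.2 kcal/mol: a move of 0.4 kcal/mol.

Over 533 counted pairs, made of 315 reactions of this class, the median size of a barrier's move is 4.6 kcal/mol, that of a gap's move 0.6 kcal/mol; 1.4 kcal/mol or less holds for eight of ten gaps; the order that is called at B3LYP-D3(BJ)/def2-SVP, in 344 pairs, stands at ωB97M-V/def2-TZVP in 251, is turned round in 14 and is too close to call in 79; this pair is one of those counted.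

Where a further pair of the class comes in, the gap at B3LYP-D3(BJ)/def2-SVP stands for the gap at ωB97M-V/def2-TZVP, give or take 1.4 kcal/mol in eight cases of ten; a single barrier is another matter: its median move, 4.6 kcal/mol, is at least twice the gap's, 0.6 kcal/mol; what is counted is how the change of level carries through a pair, not the error of either level.

Worked on this pair: a move of 0.4 kcal/mol, within the 1.4 kcal/mol that eight of ten keep; the pair's order holds: the difluoromethyl member has the lower barrier at B3LYP-D3(BJ)/def2-SVP and at ωB97M-V/def2-TZVP.

How often such an estimate holds was counted on some computed cases of the class; for further cases it may hold less often.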